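`c1ccc([C:2]2=[N:6][C@H:7](C3CC3)[CH2:8]2)cc1>>c1ccc([C:2](/[N:6]=[CH:7]\C2CC2)=[CH2:8])cc1`

`CCO[C@H:7]1[CH2:8][C:2](c2ccccc2)=[N:6]1>>CCO/[CH:7]=[N:6]\[C:2](c1ccccc1)=[CH2:8]`

Taken from left to right as drawn, the one reaction is a four-electron ring opening of a 1-azetine and so is the other.

One group separates the two reactions: the group on C7 is a cyclopropyl group in the cyclopropyl member and an ethoxy group in the ethoxy member. On the left-hand side of each reaction stands a four-membered ring of C2, N6, C7 and C8, with a phenyl group on C2, a double bond between C2 and N6, and C8 as a ring methylene. On the right-hand side of each stands an open chain, with C8 as a methylene end, the phenyl group on C2, and N6 linking C2 to C7. The C8-C7 bond breaks, and the ring is gone. C8-C2 rises to a double bond, N6-C7 rises to a double bond, and C2-N6 drops to a single bond. In the cyclopropyl member, a carbon atom of the three-membered ring is bound to C7; in the ethoxy member, the oxygen atom of the group is. On the left-hand side, C7 is a ring atom bearing this group and a hydrogen atom. On the right-hand side, C7 is the chain end bearing the same two. On both sides the group sits directly on C7, an atom whose bonds change.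

The reaction energies compared are electronic ones, from the single level B3LYP-D3(BJ)/def2-SVP; a reaction energy is, for both members, the difference between the reactant and the product, each at its lowest located minimum, left-hand side subtracted from right-hand side; the same structures, those optimised in the gas phase, are used in both media; a difference of 1.0 kcal/mol or less is too close to call; above that, the lower reaction energy is the more negative or less positive one. The reaction energies in the gas phase are -4.6 kcal/mol (the cyclopropyl member) and -8.2 kcal/mol (the ethoxy member): a difference of 3.6 kcal/mol, and the ethoxy member lies lower. For the reaction energy in a conductor-like polarizable continuum model of toluene the calculation returns -4.2 kcal/mol for the cyclopropyl member and -7.7 kcal/mol for the ethoxy member; the difference comes to 3.5 kcal/mol, and the lower value belongs to the ethoxy member. The difference, the ethoxy member's reaction energy less the cyclopropyl member's, is what a formal exchange would cost or give: the ethoxy member's reaction forwards together with the cyclopropyl member's backwards. The cyclopropyl member's reaction energy shifts by +0.4 kcal/mol between the gas phase and the conductor-like model of toluene; the ethoxy member's shifts by +0.5 kcal/mol: the difference goes from -3.6 kcal/mol to -3.5 kcal/mol, a change of 0.1 kcal/mol. From 264 reactions of this class 313 pairs were formed and counted: signs aside, the median is 0.5 kcal/mol for a reaction energy's shift and 0.2 kcal/mol for a difference's change, and 0.5 kcal/mol bounds the change in eight pairs out of ten; of 232 pairs with a lower member in the gas phase, that member is still the lower in the conductor-like model of toluene in 225, the other one in none, and the call is too close in 7; this pair is part of that count. On a further pair from this class, the difference in the gas phase is kept as the estimate in the conductor-like model of toluene, with 0.5 kcal/mol either way covering eight cases out of ten; the lower member stays the lower in 225 of 232 pairs that can be ranked; the 0.2 kcal/mol of a difference compares with 0.5 kcal/mol for a reaction energy on its own: at least double; what is measured is the change of medium, not the error of the continuum model. For this pair the rule is off by 0.1 kcal/mol, a miss within the 0.5 kcal/mol that covers eight pairs in ten; and the ethoxy member keeps the lower reaction energy from the gas phase to the conductor-like model of toluene.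

How often such an estimate holds was counted on some computed cases of the class; for further cases it may hold less often.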